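What do the structures show before anything is computed? `N#Cc1cccc([C@@H:5]2[CH:4]=[CH:7][CH2:6][S:9]2(=O)=O)c1` is a five-membered ring holding one sulfur and four carbons. Its sulfur, S9, carries two oxygens and is bonded to C5 and to C6. C5 bears a hydrogen and a benzene ring with a cyano group in the meta position, C6 is a methylene, and C4 and C7 share the ring's double bond.

What has to change? The C5-S9 and C6-S9 bonds break, and sulfur dioxide leaves. C5-C4 rises to a double bond, C7-C6 rises to a double bond, and C4-C7 drops to a single bond. `[CH2:6]=[CH:7]/[CH:4]=[CH:5]\c1cccc(C#N)c1` remains, a diene with the aryl ring on C5.

What might the aryl ring do to the height of the barrier? The forecaster reasoned that the ring would delocalize the character developing at C5 and would soften the barrier. It expected the cyano group to temper that effect slightly. The forecaster thought the conjugation of the diene with the aryl ring would add to the driving force. It concluded that the products should lie somewhat below the reactant.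

What must be fixed before a height means anything? Energies are given in electronic energy at ωB97M-V/def2-TZVP//B3LYP-D3(BJ)/def2-SVP in the gas phase, unless something else is named, and a barrier is counted from the reactant at its lowest located minimum. How high, then, is the saddle point? The calculation gives a barrier in electronic energy above the reactant at its lowest located minimum at ωB97M-V/def2-TZVP//B3LYP-D3(BJ)/def2-SVP in the gas phase that comes to 34.5 kcal/mol. The blind forecast of 32.0 kcal/mol for the barrier in electronic energy above the reactant at its lowest located minimum at ωB97M-V/def2-TZVP//B3LYP-D3(BJ)/def2-SVP in the gas phase lies 2.5 kcal/mol under the calculated value.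

And where do the two products end up? Across the step stands a 15.6 kcal/mol reaction energy in electronic energy between the separate, relaxed molecules of the two sides at ωB97M-V/def2-TZVP//B3LYP-D3(BJ)/def2-SVP in the gas phase. The blind forecast of -4.0 kcal/mol for the reaction energy in electronic energy between the separate, relaxed molecules of the two sides at ωB97M-V/def2-TZVP//B3LYP-D3(BJ)/def2-SVP in the gas phase lies 19.6 kcal/mol under the calculated value.

Does the height of the barrier depend on the method? Keeping the structures of the saddle point and of the minima on both sides as B3LYP-D3(BJ)/def2-SVP gave them, the barrier in electronic energy above the reactant at its lowest located minimum in the gas phase is 19.4 kcal/mol at B3LYP-D3(BJ)/def2-SVP, 22.7 kcal/mol at B3LYP/6-31G(d), 24.6 kcal/mol at B3LYP-D3(BJ)/def2-TZVP, 29.8 kcal/mol at M06-2X/6-31G(d) and 34.5 kcal/mol at ωB97M-V/def2-TZVP. What does each method do relative to the one that supplied the geometries? Set against B3LYP-D3(BJ)/def2-SVP, B3LYP/6-31G(d)//B3LYP-D3(BJ)/def2-SVP raises the barrier, counted from the reactant at its lowest located minimum, by 3.2 kcal/mol, both in electronic energy in the gas phase. Next, set against B3LYP-D3(BJ)/def2-SVP, B3LYP-D3(BJ)/def2-TZVP//B3LYP-D3(BJ)/def2-SVP raises the barrier, counted from the reactant at its lowest located minimum, by 5.2 kcal/mol, both in electronic energy in the gas phase. The third comparison runs the same way: set against B3LYP-D3(BJ)/def2-SVP, M06-2X/6-31G(d)//B3LYP-D3(BJ)/def2-SVP raises the barrier, counted from the reactant at its lowest located minimum, by 10.4 kcal/mol, both in electronic energy in the gas phase.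

One question remains: what do the surroundings do? Going from the gas phase to a conductor-like polarizable continuum model of acetonitrile at B3LYP-D3(BJ)/def2-SVP, in electronic energy, raises the barrier, counted from the reactant at its lowest located minimum, by 1.7 kcal/mol, and going from the gas phase to the SMD (solvation model based on density) continuum model of acetonitrile at B3LYP-D3(BJ)/def2-SVP, in electronic energy, raises the barrier, counted from the reactant at its lowest located minimum, by 1.7 kcal/mol. Going from the gas phase to a conductor-like polarizable continuum model of toluene at B3LYP-D3(BJ)/def2-SVP, in electronic energy, moves the barrier, counted from the reactant at its lowest located minimum, by 1.0 kcal/mol, which counts as about the same, and going from the gas phase to the SMD (solvation model based on density) continuum model of toluene at B3LYP-D3(BJ)/def2-SVP, in electronic energy, moves the barrier, counted from the reactant at its lowest located minimum, by 0.7 kcal/mol, which counts as about the same.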